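In `O=[C:7]1[C@@H:4]2[C@H](F)C[C@@H:1]([CH:6]=[CH:5]2)[O:8]1>>O=[C:7]=[O:8].F[C@@H]1C[CH:1]=[CH:6][CH:5]=[CH:4]1`, an ester group spans the reacting atoms of the left side: its carbonyl carbon C7 is bonded to C4, its ring oxygen O8 is bonded to C1, and a fluorine sits on the carbon next to C4. The step drawn here, read from left to right, is a retro-Diels-Alder loss of carbon dioxide from the bicyclic adduct of a 2-pyrone and an alkene. The reactant is a bicycle with C1 and C4 as its bridgeheads, each bearing one hydrogen. Three bridges of two atoms link them: the ester bridge of C7 and O8, the alkene bridge of C5 and C6, and a saturated bridge in which the fluorine-bearing carbon stands on C4 and a methylene group stands on C1. The right side holds two separate molecules. One is carbon dioxide, made up of C7, O8 and the carbonyl oxygen. The other is a fluorinated carbon ring of six members with two adjacent double bonds. On the way from left to right, C4-C7 breaks, and C1-O8 breaks as well. No new bond joins atoms that were apart on the left. C4-C5 rises to a double bond. C6-C1 rises to a double bond. C5-C6 drops to a single bond. O8-C7 rises to a double bond, the second one of carbon dioxide.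

One set of geometries, optimised at B3LYP-D3(BJ)/def2-SVP, serves both levels; by reaction energy is meant the difference between the separate, relaxed molecules of the two sides; electronic energies in the gas phase are used throughout. The reaction energy of this step is -4.1 kcal/mol at B3LYP-D3(BJ)/def2-SVP, -11.3 kcal/mol at B3LYP-D3(BJ)/def2-TZVP, a shift of -7.2 kcal/mol. For this class (384 counted steps), the median shift is -6.7 kcal/mol, with eight of ten between -7.5 kcal/mol and -6.2 kcal/mol; among those counted, this step lies inside that span. For a further step of this class, the class's rule gives its reaction energy at B3LYP-D3(BJ)/def2-TZVP as the one at B3LYP-D3(BJ)/def2-SVP less 6.7 kcal/mol; the margin is 0.8 kcal/mol (how far the span above reaches from its median); that margin is on the change of level alone. For this step the rule yields -4.1 kcal/mol less 6.7 kcal/mol, that is -10.8 kcal/mol; the calculation at B3LYP-D3(BJ)/def2-TZVP has -11.3 kcal/mol, a gap of 0.5 kcal/mol, inside the margin. B3LYP-D3(BJ)/def2-TZVP puts this step's reaction energy too low: on the same geometries ωB97M-V/def2-TZVP gives -3.1 kcal/mol.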